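What could be seen before any calculation, and what could not? The forecaster had the drawn structures and the list of bonds that change. It had no length, no bond order and no energy.

The reactants are `[O:3]=[CH2:7]` and `C[CH2:2][C:8](N)(C(N)=O)[OH:5]`, the products `NC(=O)[C:8](N)=[O:5]` and `C[CH2:2][CH2:7][OH:3]`. Read off the drawings, C7-C2 forms and O3-H5 forms, while C2-C8 breaks and H5-O5 breaks. C8-O5 rises to a double bond, and C7-O3 drops to a single bond. The reacting atoms C2, C8, O5, H5, O3 and C7 form a ring of six atoms at the transition state. C8 carries an amino group and an amide group beside the hydroxyl group and the ethyl group.

What has to be known to estimate the barrier? The forecaster reasoned that C2 is a saturated carbon with no pi system to help it. It expected C2 to take on the character of a carbanion and to be bound on two sides at once, which it thought would be costly. The forecaster argued that the amino group on C8 would push into the developing carbonyl group, and that the stable amide product should bring the barrier down. It reasoned that contact between the two reactants would ease the cost somewhat further.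

What about the geometry? The forecaster thought that putting H5 on O3 would make C7 a better target for C2, and that an oxide-like O5 would push the ethyl group out. It therefore expected H5 to be roughly shared between O5 and O3. The forming C7-C2 bond, it reasoned, should still be long, with C2 sitting between the two carbons. The forecaster judged that the transition state would be central.

The energies are electronic energies at B3LYP-D3/TZVP in the gas phase, each side as the set optimised it, each molecule on its own: the energies and the saddle point come from the RGD1 data set, which assigned the saddle point to this reaction with a trained classifier and reports no path followed from it at a DFT level. Ours are the bond orders (Wiberg, IAO basis) and the IAO charges, at B3LYP-D3(BJ)/def2-SVP on the set's geometries.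

The first question for the sceptic is where C2 sits between its two carbon neighbours. The optimised saddle point has C2-C8 at 2.38 Å at the transition state and C7-C2 at 2.36 Å. On the forming carbon-carbon bond: the forecast of 2.25 Å for C7-C2 was 0.11 Å too short, which counts as a hit.

The next question is where the hydrogen sits. In the same structure one finds O3-H5 at 1.49 Å and H5-O5 at 1.01 Å. The forecast of 1.25 Å for H5-O5 was 0.24 Å too long.

Lengths alone say nothing on how much bonding remains, and bond orders are the thing to ask for. On the carbon side, the analysis yields a bond order of 0.33 for C7-C2 and a bond order of 0.33 for C2-C8. On the hydrogen side: the bond order of H5-O5 at the transition state, 0.67, is larger than that of C2-C8, 0.33, and the new bond to O3 shows a bond order of 0.19 for O3-H5 at the transition state. The two carbon-oxygen bonds of the ring have a bond order of 1.19 for C8-O5 and a bond order of 1.57 for C7-O3.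

How high is the saddle point? The calculation gives a barrier above the separate reactants that comes to 47.8 kcal/mol. As to that height, the blind forecast of 50.0 kcal/mol for the barrier was 2.2 kcal/mol too high.

Where do the products lie? The two sides differ by a -23.3 kcal/mol reaction energy. For the back reaction this comes with a 71.1 kcal/mol reverse barrier above the separate products.

How far has each bond come, as a share of its own change? For the breaking bonds, C2-C8 has made 66% of its change in bond order at the transition state, and H5-O5 has made 23% of its change in bond order. For the forming bonds, C7-C2 has made 32% of its change in bond order, and O3-H5 has made 22% of its change in bond order. At the transition state, C7-C2 is less advanced than C2-C8. The spread among the four is expressed by a synchronicity of 0.72 at the transition state. On average the four forming and breaking bonds stand at 36% of their change in bond order at the transition state. Concerning the position of the saddle point between the two sides, the blind forecast that the transition state would be central does not hold: this is an early transition state.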